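The bonds to be broken in `O=[C:1]1[CH2:6][C@@H:9](c2ccccn2)[CH2:7]1>>O=[C:1]=[CH2:6].c1ccc([CH:9]=[CH2:7])nc1` are C6-C9 and C7-C1. On the left stands the cyclobutanone `O=[C:1]1[CH2:6][CH:9](c2ccccn2)[CH2:7]1`, a ring of four carbon atoms that runs C1, C6, C9, C7 and back to C1, with a carbonyl oxygen on C1 and a pyridine ring on C9. On the right stand two molecules, the ketene `C=C=O` and the alkene `C=Cc1ccccn1`. The step drawn here, read from left to right, is a [2+2] cycloreversion of a cyclobutanone to a ketene and an alkene.

Atom by atom, the reactant reads as follows. C1 is the carbonyl carbon, and its two ring neighbours are the methylene carbons C6 and C7. C9 is bonded to the same two methylene carbons, and it carries one hydrogen and the pyridine ring. That ring is attached through the carbon next to its nitrogen, and none of its atoms is among the labelled reacting atoms. C6 and C7 bear hydrogens alone.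

The two bonds that break, C6-C9 and C7-C1, are sides of the four-membered ring that share no atom. C7-C1 joins a methylene carbon to the carbonyl carbon, and C6-C9 joins the other methylene carbon to the carbon that bears the pyridine ring. No bond forms between atoms that were unconnected in the reactant. The two remaining ring bonds stay in place and change in order. C6-C1 rises to a double bond. C1 keeps its oxygen, so C1 ends with two double bonds, one to oxygen and one to C6, and the ketene consists of the oxygen, C1 and C6 with its two hydrogens. C9-C7 also rises to a double bond. The alkene therefore has C7 as its methylene end and C9 as the carbon with the hydrogen and the pyridine ring. One molecule thus divides into two, and the carbonyl group goes with one fragment and the pyridine ring with the other. How far have C6-C9 and C7-C1 come at the saddle point of this step?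

At B3LYP-D3(BJ)/def2-SVP in the gas phase: electronic energies, counted from the minimum at the reactant end of the path; a bond's progress is the share made of its change in Wiberg bond order between the path's two ends. 41.0 kcal/mol is the barrier, +18.6 kcal/mol the reaction energy. At the saddle point C6-C9 measures 2.75 Å (bond order 0.21) and C7-C1 measures 1.72 Å (bond order 0.65). At the saddle point the two breaking bonds have come 56% of their way on the mean; its class, 34 steps computed alike, has a median of 52%, with eight of ten from 49% to 56%: this step lies at the upper edge of that span, within a point of its end. Of these steps the half with a reaction energy of +22.7 kcal/mol or under has its saddle points at a median of 52%, the other half at 53%: within a point of each other: in this class the two halves do not part; this step is of the less uphill half. Three classes, computed alike and ordered by their median reaction energies, each with that median and, behind it, the median of how far the bonds have come at its saddle points: a 1,3-dipolar cycloaddition of a nitrile sulfide to an alkyne, 357 steps: -75.0 kcal/mol, 18%; a hetero-Diels-Alder reaction of a heterodiene with an alkene, 153 steps: -28.7 kcal/mol, 36%; this step's class, 34 steps: +22.7 kcal/mol, 52%. In 97 of every 100 steps of this step's class the bond that stands in C6-C9's place is further along at the saddle point than the one in C7-C1's, in 0 the other way round; in 3 the two are level or no call can be made; in this step C6-C9 is the further along. In this step's class the bonds have come within 4 points of the class's median in eight of ten or more of the steps: so much to allow for on a next step of the class.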